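`C[Si](C)(C)[N:9]=[N+:3]=[N-:2].CC(=O)[C:4]#[CH:5]`

Student: Looking only at the two drawn molecules, how high a barrier and what kind of transition state would one guess, and how does the calculation answer each guess?

Tutor: Begin where the forecaster began. On seeing the structures, the forecaster pictured a cycloaddition in which two nitrogen-carbon bonds form at one saddle point while only pi bonding is given up. The drawing shows that much to anyone: N9-C4 forms and N2-C5 forms, and a five-membered ring with three nitrogen atoms results. N9 carries the silyl group, C4 carries the acetyl group, and C5 is the terminal carbon of the alkyne with its hydrogen.

From there the forecaster reasoned about the two ends of each molecule. It reasoned that the acetyl group would pull electrons from the alkyne and leave C5 as the electrophilic end. The forecaster mistook the terminal nitrogen N2 for the nucleophilic end, which in an azide is the substituted nitrogen, here N9, and so expected the N2-C5 contact to be the tighter of the two at the saddle point. The pairing of N9 with C4 should, in the forecaster's view, be the electronically poorer match, and it should also place the silyl and acetyl groups next to each other on the ring. The forecaster therefore expected N9-C4 to be the more stretched contact.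

On the barrier, the forecaster argued that the azide would have to bend and the alkyne would have to distort. It reasoned that the carbonyl group would ease the climb, and it expected the neighbouring silyl and acetyl groups to take back some of that help. As to the look of the saddle point, the forecaster judged that partial bonds still long would go with an azide already much bent, so it guessed a central transition state.

Now to the calculation, and names come before anything else: partner A is `C[Si](C)(C)[N:9]=[N+:3]=[N-:2]`, which bears N2, N3 and N9, and partner B is `[CH:5]#[C:4]C(C)=O`, which bears C4 and C5. Geometry is the natural place to start. The optimised saddle point has N9-C4 at 2.22 Å at the transition state. For this bond, the forecast of 2.42 Å for N9-C4 was 0.20 Å too long. The other contact stands as N2-C5 at 2.01 Å. The forecast of 2.12 Å for N2-C5 was 0.11 Å too long, which counts as a hit. For scale, the ring once closed has N9-C4 at 1.37 Å at the product end of the path and N2-C5 at 1.35 Å.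

Lengths alone do not tell how much bonding is in place, and that takes a second kind of quantity. A word on definitions: the bond orders are of Wiberg's kind, in the IAO basis and the charges are IAO charges, at B3LYP-D3(BJ)/def2-SVP. By that count, N9-C4 has covered 22% of the way to its product bond order at the transition state, and N2-C5 has covered 29% of the way to its product bond order. Over both, the two forming bonds have made 25% of their change in bond order on average. On where the saddle point lies along the way, the blind forecast that the transition state would be central does not hold: the transition state is early.

What does bending the azide cost, and what does distorting the alkyne cost? Energies need a convention before they mean anything: barriers are counted from the complex of the two partners; unless something else is named they are given in electronic energy, in the gas phase, at ωB97M-V/def2-TZVP//B3LYP-D3(BJ)/def2-SVP. Splitting the climb into its parts, the 21.9 kcal/mol of electronic energy to distort partner A, the 9.0 kcal/mol of electronic energy to distort partner B and the electronic interaction energy of -20.8 kcal/mol between them add up to the barrier of 10.1 kcal/mol in electronic energy above the separated molecules at B3LYP-D3(BJ)/def2-SVP in the gas phase. Counted from the complex, the computed path shows a barrier in electronic energy above the complex of the two partners at ωB97M-V/def2-TZVP//B3LYP-D3(BJ)/def2-SVP in the gas phase that comes to 24.2 kcal/mol. Set against it, the blind forecast of 19.0 kcal/mol for the barrier in electronic energy above the complex of the two partners at ωB97M-V/def2-TZVP//B3LYP-D3(BJ)/def2-SVP in the gas phase was 5.2 kcal/mol too low.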